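In `C/[C:2]([N:9]=[C:8]=O)=[CH:5]\N` the carbon C2 carries a methyl group and the isocyanate nitrogen N9, and it is joined by a double bond to C5, which carries an amino group and one hydrogen. N9 is doubly bonded to C8, and C8 is doubly bonded to the terminal oxygen. The chain C5, C2, N9, C8 therefore holds four atoms in a row, and its two ends are unbonded. In the product `C[C:2]1=[N:9][C:8](=O)[CH:5]1N` these ends are joined. C5-C8 forms, so a ring of four atoms closes. C2-C5 drops to a single bond. C2-N9 rises to a double bond. N9-C8 drops to a single bond, while the oxygen on C8 stays doubly bonded as a ring carbonyl group.

From the structures alone, the forecaster reasoned that the amino group should make C5 nucleophilic (a mistake, since the amino group of an enamine makes the far carbon, here C2, nucleophilic) and that the oxygen and nitrogen on C8 should make that carbon electrophilic. It reasoned that such a supposedly matched pair of ends would close in a single passage, with no intermediate expected on the way. The forecaster argued that a small ring holding both an imine and a carbonyl group would cost energy, and that the lost conjugation of the open chain should make the closure endothermic. The forecaster thought the isocyanate carbon a weaker electrophile than a ketene carbon, which it expected to raise the barrier. The forecaster concluded that the transition state should already hold a largely made carbon-carbon bond and so would be late.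

Following the path calls for two conventions. For energies, unless something else is named, an energy here is an electronic energy at B3LYP-D3(BJ)/def2-SVP in the gas phase, and a barrier is counted from the minimum at the reactant end of the path. For the bonds, the bond orders are of Wiberg's kind, in the IAO basis.

The thing to watch is the gap between the two chain ends. On the reactant side of the summit, the calculation gives this: at 27% of the stretch of the path in which the bonds change the electronic energy at B3LYP-D3(BJ)/def2-SVP in the gas phase is 39.5 kcal/mol above the minimum at the reactant end of the path, with C5-C8 at 2.08 Å (bond order 0.31). As to the summit itself, the transition state comes at 35% of the stretch of the path in which the bonds change. The calculation gives there a 40.8 kcal/mol barrier in electronic energy above the minimum at the reactant end of the path at B3LYP-D3(BJ)/def2-SVP in the gas phase. A single-point energy on the same geometries gives a 35.4 kcal/mol barrier in electronic energy above the minimum at the reactant end of the path at ωB97M-V/def2-TZVP//B3LYP-D3(BJ)/def2-SVP in the gas phase. On the height, the blind forecast of 33.0 kcal/mol for the barrier in electronic energy above the minimum at the reactant end of the path at B3LYP-D3(BJ)/def2-SVP in the gas phase came out 7.8 kcal/mol too low.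

How far has the new bond come at this place? By the calculated bond orders, C5-C8 is half changed at 37% of the stretch of the path in which the bonds change. On the position of the summit, the blind forecast that the transition state would be late does not hold: judged by how far the bond changes have come, the transition state is central.

Beyond the summit the same distance remains the quantity to look at, now at the product end of the stretch. The calculation finds that at 99% of the stretch of the path in which the bonds change the electronic energy at B3LYP-D3(BJ)/def2-SVP in the gas phase is 27.6 kcal/mol above the minimum at the reactant end of the path, with C5-C8 at 1.63 Å (bond order 0.83). On the shape of the path, the blind forecast that the path would run in one stage holds: the path runs in one stage.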